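`C[C@H:7]1[O:2][C:9](=O)[CH2:1][CH:8]=[C:6]1C1CC1`

A methyl group and one hydrogen sit on C7, the ring carbon bonded to O2, and a cyclopropyl group sits on its neighbour C6, one end of the ring's carbon-carbon double bond. C8, the other end of that double bond, carries one hydrogen. Next to it stands C1, a methylene carbon joined to the carbonyl carbon C9. C9 is also bonded to the ring oxygen O2, so the ring holds an ester linkage. The reactant `C[C@H:7]1[O:2][C:9](=O)[CH2:1][CH:8]=[C:6]1C1CC1` is a six-membered ring of five carbons and one oxygen. Read around the ring, the atoms run C7, O2, C9, C1, C8, C6 and back to C7. The whole change, with its labels, is drawn as `C[C@H:7]1[O:2][C:9](=O)[CH2:1][CH:8]=[C:6]1C1CC1>>C/[CH:7]=[C:6](\C1CC1)[CH:8]=[CH2:1].O=[C:9]=[O:2]`.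

C1-C9 breaks and C7-O2 breaks, and the one ring opens into two molecules. C1-C8 rises to a double bond, C6-C7 rises to a double bond, and C8-C6 drops to a single bond. O2-C9 rises to a double bond. No bond forms between atoms that are apart in the reactant, and no hydrogen changes its carbon.

C9, O2 and the carbonyl oxygen leave as carbon dioxide, `O=C=O`. The remaining chain of C7, C6, C8 and C1 is the diene `[CH2:1]=[CH:8]/[C:6](=[CH:7]/C)C1CC1`. The methyl group stays on C7, which keeps its one hydrogen and is now a terminal carbon of the diene. The cyclopropyl group stays on C6, an inner carbon of the diene, and its ring is intact in the product. C8, with its hydrogen, is the other inner carbon, and C1 is the methylene end. The stereocentre drawn at C7 is gone in the product, where the double bond at that carbon is drawn with a defined geometry.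

As drawn, this reaction is a retro-hetero-Diels-Alder loss of carbon dioxide from a 3,6-dihydro-2-pyranone to a diene; a card of that class is counted over 55 such reactions that we have computed ourselves, each with a path that joins its two ends; all of them are computed here along the path that forms the new stereogenic double bond in the (Z) form, and start from a 3,6-dihydro-2-pyranone with groups at position 6 and on the double bond. Energies are electronic energies at ωB97M-V/def2-TZVP//B3LYP-D3(BJ)/def2-SVP in the gas phase; a barrier counts from the minimum at the reactant end of the path. The card's barriers have a median of 46.4 kcal/mol; eight of ten lie between 42.1 kcal/mol and 50.2 kcal/mol. The card's test on itself: each member is left out in turn and given the median of the others; the mean absolute error is 2.9 kcal/mol, and 31% of the estimates lie within two kcal/mol. This reaction's own estimate, made without it, is 46.5 kcal/mol. The barrier from the calculation itself is 42.2 kcal/mol. Against the card's middle eight tenths this barrier lies at the span's lower edge. The estimate is 4.3 kcal/mol too high; this miss is larger than the card's mean error, 2.9 kcal/mol. At the saddle point, for C1-C9 eight of ten of the card's reactions have 1.72 Å to 1.79 Å, the card estimates 1.76 Å, and the calculation gives 1.76 Å; for C7-O2 eight of ten of the card's reactions have 2.19 Å to 2.29 Å, the card estimates 2.25 Å, and the calculation gives 2.22 Å. The saddle point is central, judged by how far the bond changes have come.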